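The groups to look at in `N#C[C:7]1=[CH:10][C@@H:2]2[C:9](c3ccccc3)=[CH:4][C@H:5]1[CH2:3][CH2:1]2>>N#C[c:7]1[cH:5][cH:4][c:9](-c2ccccc2)[cH:2][cH:10]1.[CH2:1]=[CH2:3]` are a cyano group on C7, next to C5, and a phenyl group on C9, next to C2.

As drawn, from left to right, this step is a retro-Diels-Alder loss of an alkene from a bicyclooctadiene to an arene.

In the reactant, C2 and C5 are the bridgeheads, each carrying one hydrogen, and three two-carbon bridges join them. One bridge is C7 and C10, and another is C9 and C4; each of these pairs is joined by a double bond. The third bridge is C1 and C3, two methylene groups joined by a single bond, with C1 attached to C2 and C3 attached to C5. C4 and C10 each carry one hydrogen, so the two unsaturated bridges have just one substituent apiece.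

The product side holds two separate molecules. One is a benzene ring made up of C2, C10, C7, C5, C4 and C9, with its two substituents opposite each other across the ring. The other is ethene, made up of C1 and C3 with their four hydrogens.

Two bonds break, C5-C3 and C2-C1, and each joins a bridgehead to a methylene carbon. No pair of atoms is newly joined on the product side. C1-C3 rises to a double bond. C4-C9 and C10-C7, drawn double on the left, are bonds of the benzene ring on the right, and so are C5-C4, C5-C7, C9-C2 and C2-C10, drawn single on the left.

One set of geometries, optimised at B3LYP-D3(BJ)/def2-SVP, serves both levels; electronic energies in the gas phase are used throughout; reaction energies are differences between the separate, relaxed molecules of the two sides.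

This step's reaction energy reads -6.6 kcal/mol at B3LYP/def2-SVP and 0.9 kcal/mol at B3LYP-D3(BJ)/def2-SVP; that is a shift of +7.5 kcal/mol; the two levels give the reaction energy opposite signs.

Within the class, over 149 counted steps, the shift has its median at +8.0 kcal/mol; +7.2 kcal/mol to +9.4 kcal/mol holds eight of ten; this step, one of those counted, lies inside that span.

With a further step of this class in hand, its reaction energy at B3LYP/def2-SVP plus 8.0 kcal/mol stands for the one at B3LYP-D3(BJ)/def2-SVP, allowing 1.4 kcal/mol, as far as that span reaches from the median; the margin is on the shift between the two levels alone, not on how accurate either level is.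

This step by the rule: -6.6 kcal/mol plus 8.0 kcal/mol comes to 1.4 kcal/mol; at B3LYP-D3(BJ)/def2-SVP the calculation gives 0.9 kcal/mol; 0.5 kcal/mol apart, inside the margin.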